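In `C[S:6]Cc1ccco1.C=C[CH2:7][Br:8]>>C=C[CH2:7][S@+:6](C)Cc1ccco1.[Br-:8]`, S6 carries a methyl group and a methylene group joined to a furan ring, and C7 is a methylene carbon that bears Br8 and a vinyl group. The furan ring has five ring atoms, one of them oxygen. Both the ring and the vinyl double bond stand unchanged on the right-hand side of the arrow.

S6-C7 forms and C7-Br8 breaks. Neutral S6 with two carbon neighbours becomes a sulfur with three carbon neighbours and a formal positive charge, and Br8 ends as a bromide anion. The step drawn here, read from left to right, is a bimolecular alkylation of a sulfide by an alkyl halide to a sulfonium salt.

One saddle point lies between the two sides, and its height can be quoted as several numbers. From which zero is it counted? What does each level of theory make of it? What follows is electronic energy at ωB97M-V/def2-TZVP on geometries from B3LYP-D3(BJ)/ma-def2-SVP (with p functions on hydrogen) in a conductor-like polarizable continuum model of acetonitrile wherever nothing else is named, with each barrier counted from the separated molecules; the geometries were optimised in that medium too. On that footing the saddle point of this step comes with a barrier in electronic energy above the separated molecules at ωB97M-V/def2-TZVP//B3LYP-D3(BJ)/ma-def2-SVP (with p functions on hydrogen) in a conductor-like polarizable continuum model of acetonitrile that comes to 15.3 kcal/mol.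

Two partners can also sit together in a complex, and that minimum at the reactant end of the path is a starting point of its own. Counted from there, the calculation finds a barrier in electronic energy above the complex of the two partners at ωB97M-V/def2-TZVP//B3LYP-D3(BJ)/ma-def2-SVP (with p functions on hydrogen) in a conductor-like polarizable continuum model of acetonitrile that comes to 18.8 kcal/mol. How far apart do the two zeros lie at the level of the geometries? Counted from the complex of the two partners the barrier in electronic energy at B3LYP-D3(BJ)/ma-def2-SVP (with p functions on hydrogen) in a conductor-like polarizable continuum model of acetonitrile is 4.5 kcal/mol higher than counted from the separated molecules. One caution: in a basis of this size each partner borrows the other's basis functions once the two are close, which lowers the complex and the transition state by a few kcal/mol against the separated molecules (basis-set superposition).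

Next comes the level of theory. The structures stay as they are, and the method and basis set change around them. Which barrier does each level return for that one saddle point? With the saddle point and the minima on both sides kept as optimised at B3LYP-D3(BJ)/ma-def2-SVP (with p functions on hydrogen), the barrier in electronic energy above the separated molecules in a conductor-like polarizable continuum model of acetonitrile comes to 5.8 kcal/mol at B3LYP-D3(BJ)/ma-def2-SVP (with p functions on hydrogen), 7.0 kcal/mol at B3LYP-D3(BJ)/def2-TZVP, 15.8 kcal/mol at M06-2X/def2-TZVP and 15.3 kcal/mol at ωB97M-V/def2-TZVP.

Where does the path lead, on the side of the sulfonium salt? The step has a reaction energy of -7.9 kcal/mol in electronic energy between the minima at the two ends of the path at B3LYP-D3(BJ)/ma-def2-SVP (with p functions on hydrogen) in a conductor-like polarizable continuum model of acetonitrile. The path shows a reaction energy of -7.4 kcal/mol in electronic energy between the minima at the two ends of the path at ωB97M-V/def2-TZVP//B3LYP-D3(BJ)/ma-def2-SVP (with p functions on hydrogen) in a conductor-like polarizable continuum model of acetonitrile.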